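`O([C:6]1CCCC1)c1c(cc(cc1)SCc1nc(-c2ccc(c(Cl)c2)Cl)ns1)C.[CH2:9]=[CH:2]C#N`

The bonds on our board are C6-C9 and C9-C2, in this reaction: `O([C:6]1CCCC1)c1c(cc(cc1)SCc1nc(-c2ccc(c(Cl)c2)Cl)ns1)C.[CH2:9]=[CH:2]C#N>>Cc1cc(ccc1O[C:6]1(CCCC1)[CH2:9][CH:2]C#N)SCc1nc(ns1)-c1ccc(Cl)c(c1)Cl`. C6-C9 forms between the two molecules, and C9-C2 becomes single. The step is an addition of a carbon radical to an alkene bearing an acceptor group.

Let us look at what sits around these atoms. The substrate holds a five-membered carbon ring. C6 is the ring carbon that carries the unpaired electron as drawn, and it is bonded to an ether oxygen on a benzene ring with a methyl group. Elsewhere, that benzene ring holds a sulfur link to a thiadiazole ring with a dichlorophenyl group. On the acrylonitrile, C9 is the methylene end of the alkene, and C2 carries the cyano group. In the product, C6 is bonded to the oxygen, two ring carbons and C9, and the unpaired electron stands on C2, next to the cyano group.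

So we put our questions on the board. How close are C6 and C9 in the transition state? And how far has C9-C2 stretched there, set beside the alkene of the reactant? The transition state has C6-C9 measuring 2.28 Å at the saddle and a C9-C2 distance of 1.36 Å in the transition state. On the reactant side, the alkene has C9-C2 of length 1.33 Å at the path's reactant end. On the product side, we read a C9-C2 distance of 1.49 Å at the product end of the path beside C6-C9 measuring 1.55 Å at the path's end.

Now we ask how high the step stands. The source of the geometries and energies is the neural network potential OrbMol v2. A word on the energies: numbers mean gas-phase free energy (298 K and 1 atm, low modes treated after Grimme), counted from the two partners' complex. For the approach of C6 to C9, the computation returns a 7.0 kcal/mol barrier. And what of the product side? Here the step comes out with a -17.1 kcal/mol reaction energy, between the two end minima. One arrangement and conformer of the partners was followed, and a lower one is not ruled out. The potential was trained to match ωB97M-V with def2-TZVPD.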